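I start from the structures. I write the step down: `CCS/[CH:5]=[CH:4]/[CH:2]=[CH2:7].CC(=O)OC[CH:1]=[O:9]>>CCS[C@H:5]1[CH:4]=[CH:2][CH2:7][C@@H:1](COC(C)=O)[O:9]1`. On the left, the ethylthio group sits on C5. C5 is one end of the chain C5, C4, C2, C7, and C7 is a methylene end. C4 and C2 are the two inner carbons, joined by a single bond as drawn. The sulfur stays bonded to C5 on both sides of the arrow. The partner is an aldehyde: C1 is double-bonded to O9 and carries the acetoxymethyl group. The ester group sits one carbon away from C1, and it is drawn alike on both sides.

Now I read off what has to change. C7-C1 forms. C5-O9 forms. C2-C4 rises to a double bond. C7-C2 drops to a single bond, C4-C5 drops to a single bond, and C1-O9 drops to a single bond. The product is a ring of six atoms with O9 in it, and I see C5 holding both the ethylthio group and O9. C1 holds the acetoxymethyl group, and C1 and C5 are the two stereocentres drawn in the product.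

The step drawn here, read from left to right, is a hetero-Diels-Alder reaction of a diene with a heterodienophile.

The saddle point comes next. Its reacting atoms form a ring of six atoms, and it is endo, with acetoxymethyl as the reference group. I take the geometry from B3LYP-D3(BJ)/def2-SVP: the saddle point and the minima on both sides were optimised there, and every other level is a single point on those structures. Two questions are open. What does each other level do to the barrier? And how high is the barrier at each one?

From here on, the level is B3LYP-D3(BJ)/def2-SVP in the gas phase, the energies are given in electronic energy and a barrier is counted from the separated molecules, unless something else is named.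

I go through the levels one functional after another, and I begin with a change of basis set. In electronic energy in the gas phase, the change from B3LYP-D3(BJ)/def2-SVP to B3LYP/6-31G(d)//B3LYP-D3(BJ)/def2-SVP raises the barrier, counted from the separated molecules, by 8.4 kcal/mol (this shift includes the effect of dropping the dispersion correction). Next, I isolate the dispersion term. At B3LYP-D3(BJ)/def2-SVP, in electronic energy, the D3(BJ) dispersion term lowers the barrier, counted from the separated molecules, by 8.8 kcal/mol. Now I move to another functional. In electronic energy in the gas phase, the change from B3LYP-D3(BJ)/def2-SVP to M06-2X/def2-TZVP//B3LYP-D3(BJ)/def2-SVP raises the barrier, counted from the separated molecules, by 7.6 kcal/mol. One functional remains. In electronic energy in the gas phase, the change from B3LYP-D3(BJ)/def2-SVP to ωB97X-D/6-311+G(d,p)//B3LYP-D3(BJ)/def2-SVP raises the barrier, counted from the separated molecules, by 5.3 kcal/mol.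

With the shifts settled, I ask for the barriers themselves. Level after level on the same structures (the saddle point and the minima on both sides, from B3LYP-D3(BJ)/def2-SVP), the barrier in electronic energy above the separated molecules in the gas phase reads 10.7 kcal/mol at B3LYP-D3(BJ)/def2-SVP, 19.1 kcal/mol at B3LYP/6-31G(d), 19.5 kcal/mol at B3LYP/def2-SVP, 18.3 kcal/mol at M06-2X/def2-TZVP and 16.0 kcal/mol at ωB97X-D/6-311+G(d,p).

Now the reaction energies, in the same order. I start from a reaction energy of -29.0 kcal/mol in electronic energy between the separate, relaxed molecules of the two sides at B3LYP-D3(BJ)/def2-SVP in the gas phase. Next I write down a reaction energy of -18.6 kcal/mol in electronic energy between the separate, relaxed molecules of the two sides at B3LYP/6-31G(d)//B3LYP-D3(BJ)/def2-SVP in the gas phase. Then comes a reaction energy of -18.7 kcal/mol in electronic energy between the separate, relaxed molecules of the two sides at B3LYP/def2-SVP//B3LYP-D3(BJ)/def2-SVP in the gas phase. The following entry is a reaction energy of -27.6 kcal/mol in electronic energy between the separate, relaxed molecules of the two sides at M06-2X/def2-TZVP//B3LYP-D3(BJ)/def2-SVP in the gas phase. The last entry is a reaction energy of -28.2 kcal/mol in electronic energy between the separate, relaxed molecules of the two sides at ωB97X-D/6-311+G(d,p)//B3LYP-D3(BJ)/def2-SVP in the gas phase.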